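Two alkenes meet the same three-atom partner, `[N-:9]=[N+:8]=[O:5]`, a chain of N9, N8 and O5 with oxygen at one end. In `[N-:9]=[N+:8]=[O:5].CCC(=O)/[CH:6]=[CH:4]/C>>CCC(=O)[C@H:6]1[N:9]=[N:8][O:5][C@@H:4]1C`, C4 carries a methyl group and C6 carries the propanoyl group. The carbonyl carbon of that group is bonded directly to C6. In `[N-:9]=[N+:8]=[O:5].C/[CH:4]=[CH:6]/CC#N>>C[C@@H:4]1[O:5][N:8]=[N:9][C@H:6]1CC#N`, C4 again carries a methyl group and C6 carries the cyanomethyl group, with a saturated carbon between C6 and the cyano group. The double bond is trans in both alkenes as drawn. The one change sits on C6, an atom that gains a bond. Two bonds form in each reaction, O5-C4 and N9-C6, and they close a ring of five atoms. As drawn, C4-C6 drops to a single bond, and O5-N8 drops to a single bond.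

The forecaster judged that the barrier would depend on how well the alkene could accept electron density from the terminal nitrogen. The forecaster reasoned that the cyano group could pull on the double bond only inductively. The forecaster expected the alkene of the cyanomethyl member to behave like a plain dialkyl double bond. The forecaster expected the directly attached carbonyl to lower the acceptor orbital of the alkene and to delocalize charge as the ring closes. The forecaster concluded that the propanoyl member would have the lower barrier, and it guessed a size for the gap.

For the energies that come next, the level is ωB97M-V/def2-TZVP//B3LYP-D3(BJ)/def2-SVP in the gas phase, the energies are given in electronic energy and a barrier is counted from the separated molecules, unless something else is named. The blind forecast that the propanoyl member would have the lower barrier holds: the barrier in electronic energy above the separated molecules at ωB97M-V/def2-TZVP//B3LYP-D3(BJ)/def2-SVP in the gas phase for the cyanomethyl member, 29.3 kcal/mol, is higher than that for the propanoyl member, 26.9 kcal/mol. In the calculation, the barrier in electronic energy above the separated molecules at ωB97M-V/def2-TZVP//B3LYP-D3(BJ)/def2-SVP in the gas phase of the propanoyl member lies 2.4 kcal/mol below that of the cyanomethyl member. Turning to the size of that difference, the blind forecast of 2.0 kcal/mol for the gap by which the propanoyl member would lie below the other, both barriers taken in electronic energy above the separated molecules at ωB97M-V/def2-TZVP//B3LYP-D3(BJ)/def2-SVP in the gas phase, came out 0.4 kcal/mol too small, which counts as a hit. For comparison, the barrier in electronic energy above the separated molecules at B3LYP-D3(BJ)/def2-SVP in the gas phase for the propanoyl member, 22.1 kcal/mol, is lower than that for the cyanomethyl member, 23.8 kcal/mol.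

The transition state of each member comes next, and the varied group stands on C6. The bond to ask about next is N9-C6, the new bond at that atom. N9-C6 at the transition state of the cyanomethyl member, 2.01 Å, is shorter than that bond at the transition state of the propanoyl member, 2.06 Å. O5-C4 is the new bond at C4, the atom with the methyl group in both members. O5-C4 at the transition state of the cyanomethyl member, 2.08 Å, is longer than that bond at the transition state of the propanoyl member, 2.01 Å. How far have the two new bonds come? Bond orders are Wiberg bond orders in the IAO basis, at B3LYP-D3(BJ)/def2-SVP. On that scale, the two members are about the same in the share of its change in bond order that O5-C4 has made and the share of its change in bond order that N9-C6 has made, all at the transition state. Along the path, the transition state is central in both members. At the end of the step, the reaction energy in electronic energy between the separate, relaxed molecules of the two sides at ωB97M-V/def2-TZVP//B3LYP-D3(BJ)/def2-SVP in the gas phase for the propanoyl member, -10.2 kcal/mol, is higher than that for the cyanomethyl member, -12.6 kcal/mol.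

Does the O5-C4 distance at the transition state go along with the barrier here?

In this pair the lower barrier in electronic energy above the separated molecules at ωB97M-V/def2-TZVP//B3LYP-D3(BJ)/def2-SVP in the gas phase goes with the shorter O5-C4 distance at the transition state.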